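`O=Cc1ccccc1[C:5]1=[CH:8][C:9](=[O:4])[C:3](=[O:7])[O:1]1`

How does carbon monoxide come out of this ring, and how high is the barrier for it?

The reactant has a five-membered ring of four carbons and one oxygen, with a benzene ring on C5 and carbonyl groups at C3 and C9: `O=Cc1ccccc1[C:5]1=[CH:8][C:9](=[O:4])[C:3](=[O:7])[O:1]1>>O=Cc1ccccc1[C:5]([CH:8]=[C:9]=[O:4])=[O:1].[C-:3]#[O+:7]`.

The step drawn here, read from left to right, is a loss of carbon monoxide from a furan-2,3-dione to an alpha-oxoketene.

Let us go round the ring of the reactant one atom at a time. O1 is the ring oxygen, bonded to C3 and to C5. C3 carries O7 as a carbonyl oxygen and has O1 as its neighbour, so C3 is the carbonyl carbon of a cyclic ester. C3 is also bonded to C9, which carries O4 as a ketone oxygen, so the two carbonyl groups stand directly side by side. C9 is bonded to C8, the one ring carbon with a hydrogen. C8 is joined to C5 by the ring's double bond. C5 bears no hydrogen; its substituent outside the ring is the benzene ring. That benzene ring has an aldehyde group on the carbon next to the one bonded to C5. The aldehyde group and the benzene ring are drawn alike on both sides of the arrow.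

Now the changes. Two bonds break, and both are bonds of C3: O1-C3 breaks and C3-C9 breaks. The ring is then open, and C3 departs with O7 as carbon monoxide, in which C3-O7 rises to a triple bond. In the organic product, O1-C5 rises to a double bond, which makes C5 a ketone carbon bearing the benzene ring. C8-C5 drops to a single bond, and C9-C8 rises to a double bond. C9-O4 is drawn double on both sides of the arrow, so C9 now has double bonds to both C8 and O4, and that is the new ketene end.

Counted from the reactant at its lowest located minimum; in this class one molecule passes through the saddle point; all at B3LYP-D3(BJ)/def2-SVP, geometries and harmonic frequencies too, as an ideal gas at 298.15 K and 1 atm.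

From electronic to Gibbs free energy a barrier adds three changes: zero-point energy, thermal enthalpy, and entropy times minus the temperature.

In electronic energy 28.7 kcal/mol, in free energy 23.8 kcal/mol: this reaction's correction comes to -4.9 kcal/mol.

One molecule keeps its translation and nearly all its rotation: the entropy term alone comes to -2.6 kcal/mol.

Four in five of 313 counted reactions of the class show a correction from -4.5 kcal/mol to -3.2 kcal/mol, median -4.0 kcal/mol; here it lies under that range.

What to try on a further reaction of the class: take off 4.0 kcal/mol, allow a margin of 0.8 kcal/mol; at least four cases in five stayed inside that.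

28.7 kcal/mol less 4.0 kcal/mol leaves 24.7 kcal/mol; computed: 23.8 kcal/mol; the gap, 0.9 kcal/mol, lies outside the margin.

How often such an estimate holds was counted on some computed cases of the class; for further cases it may hold less often.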